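Student: How close can someone get to the transition state of this double hydrogen transfer from the drawn structures alone?

Let me begin with what the forecaster could see, and what not. It had the two reactants, `[CH2:9]=[CH2:7]` and `C[C:4](C)=[CH:1]N`, the two products, `[CH:9]#[CH:7]` and `C[CH:4](C)[CH2:1]N`, and the list of bonds that change. It had no number of any calculation. From the drawings anyone can read the bookkeeping. C9-H9 breaks and C7-H7 breaks in the two-carbon partner. C4-H9 forms at the carbon that bears the two methyl groups, and C1-H7 forms at the carbon that bears the amino group. The six reacting atoms C9, H9, C4, C1, H7 and C7 make up a ring at the transition state.

Now the reasoning. The forecaster judged the two-carbon partner to be a very poor giver of hydrogen. It reasoned that making the triple bond would cost more than saturating the other double bond gives back, so that the products should lie above the reactants. With little electronic help from either partner, it expected a high barrier. The forecaster argued that an energetically costly step should have a transition state that looks like the products, and it therefore expected a late one. The forecaster thought that the amino group pushes electron density onto C4, so that H9 should be handed over to a greater degree than H7. On the two lengths it committed to, it expected C9-H9 to be more stretched than C1-H7 is shortened.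

Bond orders (Wiberg, IAO basis) and IAO charges are ours, at B3LYP-D3(BJ)/def2-SVP on the geometries of the RGD1 data set. The saddle point and the energies are that set's own: electronic energies at B3LYP-D3/TZVP in the gas phase, each side as the set optimised it, each molecule on its own. The set assigned the saddle point to this reaction with a trained classifier, and it reports no path followed from it at a DFT level.

Take the geometry of the ring before anything else. For the new bond at the amino-bearing carbon, the optimised saddle point has C1-H7 at 1.39 Å at the transition state. The forecast of 1.45 Å for C1-H7 was 0.06 Å too long, which counts as a hit. The breaking bond to the other hydrogen comes next, and here the structure shows C9-H9 at 1.57 Å. On that distance, the forecast of 1.50 Å for C9-H9 was 0.07 Å too short, which counts as a hit. The remaining two lengths complete the ring: C4-H9 at 1.24 Å and C7-H7 at 1.34 Å.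

Bond orders tell how much of each change is present in this one picture. For the pair around H9, C4-H9 stands at 66% of its change in bond order, and C9-H9 stands at 68% of its change in bond order. For the pair around H7, C1-H7 stands at 48% of its change in bond order, and C7-H7 stands at 49% of its change in bond order. Over the whole set, the four forming and breaking bonds have made 58% of their change in bond order on average. As to where the saddle point stands between the two sides, the blind forecast that the transition state would be late does not hold: this is a central transition state.

The energies remain. Between reactants and products the data set has a 21.7 kcal/mol reaction energy. The way back has a reverse barrier of 41.6 kcal/mol above the separate products. In the forward direction the calculation gives a 63.4 kcal/mol barrier above the separate reactants. The blind forecast of 55.0 kcal/mol for the barrier was 8.4 kcal/mol too low.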